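The bonds to account for in `C[C:3]([CH3:8])=[CH:10][C-:6](C)[N+:5]#[C:1]c1ccoc1>>C[C:3](=[CH2:8])/[CH:10]=[C:6](C)\[N:5]=[CH:1]\c1ccoc1` are H8-C8, which breaks, and H8-C1, which forms. The step drawn here, read from left to right, is a [1,6] shift of hydrogen from a methyl group, cis to the dipole on the far carbon of the vinyl group, to the nitrile carbon of a C-vinyl nitrile ylide, giving a 2-azatriene.

The drawing gives the setting. C8 is the carbon of a methyl group on C3, and C3 carries a second methyl group and is double-bonded to C10. C10 is joined to C6, which bears the formal negative charge and a third methyl group. C6 is bonded to N5, which bears the formal positive charge and is triple-bonded to C1, and C1 carries a furan ring. H8 has to pass from one end of this chain to the other. In the product, C8-C3 rises to a double bond, C3-C10 drops to a single bond and C10-C6 rises to a double bond, while the triple bond to nitrogen becomes a double bond and the formal charges are gone.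

Throughout, by bond order is meant the Wiberg bond order in the IAO basis, by charge the IAO charge, at B3LYP-D3(BJ)/def2-SVP. Where does H8 stand between C8 and C1 at the transition state? Has one of its two bonds come further than the other? What happens along the chain in the meantime, and does the hydrogen carry charge with it?

The path begins with H8-C8 measuring 1.11 Å at the reactant end of the path and closes with H8-C1 measuring 1.10 Å at the product end of the path. The saddle point between them has lengths of 1.42 Å for H8-C1 and 1.31 Å for H8-C8 at the transition state. In bond order, the same point has H8-C1 with a bond order of 0.40 and H8-C8 with a bond order of 0.53. H8-C1 has covered 43% of the way to its product bond order, and H8-C8 has covered 44% of the way to its product bond order. At the transition state, H8-C8 and H8-C1 are about equally far along.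

Along the chain, the optimised saddle point has C8-C3 with a bond order of 1.24 at the transition state and C10-C6 with a bond order of 1.26. Beside them stand C3-C10 with a bond order of 1.54 and C6-N5 with a bond order of 1.43. The transition state is central, and the path has a single stage.

On the question of charge, the moving atom has a charge of 0.14 e on H8 at the reactant end of the path and a charge of 0.13 e on H8 at the transition state. The receiving carbon has a charge of -0.09 e on C1 at the reactant end of the path and a charge of 0.00 e on C1 at the transition state.

How high is the climb to this structure? In this account, energies are given in electronic energy with zero-point energy at PBE0-D3(BJ)/def2-SVP//B3LYP-D3(BJ)/def2-SVP in the gas phase and a barrier is counted from the minimum at the reactant end of the path, unless something else is named. Level after level on the same structures (the saddle point and the minima on both sides, from B3LYP-D3(BJ)/def2-SVP), the barrier in electronic energy with zero-point energy above the minimum at the reactant end of the path in the gas phase reads 7.4 kcal/mol at B3LYP-D3(BJ)/def2-SVP, 7.6 kcal/mol at B3LYP-D3(BJ)/6-31G(d), 11.8 kcal/mol at M06-2X/def2-TZVP, 10.3 kcal/mol at ωB97X-D/def2-TZVP and 5.9 kcal/mol at PBE0-D3(BJ)/def2-SVP.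

What does a polar continuum do to that climb? The barrier, counted from the reactant at its lowest located minimum, rises by 2.1 kcal/mol on the way from the gas phase into the SMD (solvation model based on density) continuum model of acetonitrile, at B3LYP-D3(BJ)/def2-SVP, in electronic energy.

Where does the step end? The path closes with a -17.9 kcal/mol reaction energy at PBE0-D3(BJ)/def2-SVP//B3LYP-D3(BJ)/def2-SVP in the gas phase, in electronic energy with zero-point energy, between the minima at the two ends of the path.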